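`COc1ccc([N:6]=[N+:3]=[N-:1])cc1.CS[C:8]#[CH:9]`

N6-C9 and N1-C8 are the two bonds to make in `COc1ccc([N:6]=[N+:3]=[N-:1])cc1.CS[C:8]#[CH:9]>>COc1ccc(-[n:6]2[n:3][n:1][c:8](SC)[cH:9]2)cc1`, and the drawing breaks no bond. N6 carries the methoxyphenyl group and N1 is the terminal nitrogen of the azide chain. C8 carries the methylthio group and C9 carries the hydrogen. The product holds a five-membered ring of three nitrogens and two carbons.

As drawn, from left to right, this step is a 1,3-dipolar cycloaddition of an azide to an alkyne.

Before anyone plans around this step, two things are open. How high is its saddle point? And from which zero, in which kind of energy, is that height read? One saddle point can be quoted as several numbers, all correct. Each of them needs its own description attached.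

To fix the terms, the level is ωB97M-V/def2-TZVP//B3LYP-D3(BJ)/def2-SVP in the gas phase, the energies are given in electronic energy and a barrier is counted from the separated molecules, unless something else is named. The starting figure from the calculation is an 18.4 kcal/mol barrier in electronic energy above the separated molecules at ωB97M-V/def2-TZVP//B3LYP-D3(BJ)/def2-SVP in the gas phase.

That figure leaves the vibrations of the molecules out of the count. Zero-point energy is the vibrational energy that a molecule keeps even in its ground state. With that term in the count, the step stands at a 19.0 kcal/mol barrier in electronic energy with zero-point energy above the separated molecules at ωB97M-V/def2-TZVP//B3LYP-D3(BJ)/def2-SVP in the gas phase. Enthalpy is the next stop, and there the calculation has an 18.7 kcal/mol barrier in enthalpy above the separated molecules at ωB97M-V/def2-TZVP//B3LYP-D3(BJ)/def2-SVP in the gas phase.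

Free energy is the next kind on my list, and it comes with two choices of its own: how to treat the low modes and which standard state to use. The plain harmonic treatment leads to a 30.9 kcal/mol barrier in free energy (harmonic, 1 atm) above the separated molecules at ωB97M-V/def2-TZVP//B3LYP-D3(BJ)/def2-SVP in the gas phase. The low modes after Grimme bring a 32.1 kcal/mol barrier in free energy (low modes after Grimme, 1 atm) above the separated molecules at ωB97M-V/def2-TZVP//B3LYP-D3(BJ)/def2-SVP in the gas phase. On the molar standard state, the harmonic count stands at a 29.0 kcal/mol barrier in free energy (harmonic, 1 M) above the separated molecules at ωB97M-V/def2-TZVP//B3LYP-D3(BJ)/def2-SVP in the gas phase. The same standard state with the Grimme treatment stands at a 30.2 kcal/mol barrier in free energy (low modes after Grimme, 1 M) above the separated molecules at ωB97M-V/def2-TZVP//B3LYP-D3(BJ)/def2-SVP in the gas phase.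

Every count so far began with the two molecules apart. The other starting point is the complex of the two partners, the minimum at the reactant end of the path. Counted from that complex, the step has a 21.9 kcal/mol barrier in electronic energy above the complex of the two partners at ωB97M-V/def2-TZVP//B3LYP-D3(BJ)/def2-SVP in the gas phase. In free energy with the low modes after Grimme, the same saddle point stands at a 23.6 kcal/mol barrier in free energy (low modes after Grimme, 1 atm) above the complex of the two partners at ωB97M-V/def2-TZVP//B3LYP-D3(BJ)/def2-SVP in the gas phase.

How far apart do the two zeros lie? Counted from the complex of the two partners the barrier in electronic energy at B3LYP-D3(BJ)/def2-SVP in the gas phase is 4.7 kcal/mol higher than counted from the separated molecules. One caution: in a basis of this size each partner borrows the other's basis functions once the two are close, which lowers the complex and the transition state by a few kcal/mol against the separated molecules (basis-set superposition).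

Where does the path lead? The path ends with a reaction energy of -65.2 kcal/mol in electronic energy between the minima at the two ends of the path at B3LYP-D3(BJ)/def2-SVP in the gas phase. The same path has a reaction energy of -67.2 kcal/mol in electronic energy between the minima at the two ends of the path at ωB97M-V/def2-TZVP//B3LYP-D3(BJ)/def2-SVP in the gas phase.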